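Cyano member, then methoxy member: `N#CC[N:8]=[N+:1]=[N-:7].C/[CH:4]=[CH:2]\C#N>>C[C@H:4]1[N:7]=[N:1][N:8](CC#N)[C@H:2]1C#N` and `N#CC[N:8]=[N+:1]=[N-:7].CO/[CH:2]=[CH:4]\C>>CO[C@H:2]1[N:8](CC#N)[N:1]=[N:7][C@H:4]1C`.

The pair shown is made of two reactions of a single class: each time, from left to right as drawn, a 1,3-dipolar cycloaddition of an azide to an alkene.

Same in both: the left-hand side holds one azide, with a methylene carrying its own cyano group on N8, the formal plus charge on the central N1 and the formal minus charge on the terminal N7. Beside it stands an alkene with a double bond between C2 and C4, and a methyl group on C4. The right-hand side of each member is a single molecule, a five-membered ring of N8, N1, N7, C4 and C2, with no formal charges. Two bonds form in both members: N8-C2 and N7-C4. C2-C4 drops to a single bond, and so does N8-N1. No connection between two atoms is gone entirely.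

The one group that changes sits on C2. In the cyano member, C2 bears a cyano group, joined through its carbon; in the methoxy member, C2 bears a methoxy group, joined through its oxygen. On the left-hand side that group stands directly on an alkene carbon whose bonds change. On the right-hand side it stands on the ring carbon C2, which is now bonded to N8 and C4.

What is compared throughout is the electronic reaction energy at B3LYP-D3(BJ)/def2-SVP; for both members the reaction energy is taken between the separate, relaxed molecules of the two sides, right-hand side less left-hand side; the same structures, those optimised in the gas phase, are used in both media; two reaction energies within 1.0 kcal/mol of each other are too close to call; otherwise the more negative one is named as the lower.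

For the reaction energy in the gas phase the calculation returns -23.6 kcal/mol for the cyano member and -33.5 kcal/mol for the methoxy member, so that the methoxy member lies 9.9 kcal/mol lower.

The cyano member has a reaction energy of -22.9 kcal/mol in a conductor-like polarizable continuum model of acetonitrile, the methoxy member one of -33.0 kcal/mol; the two differ by 10.1 kcal/mol, with the methoxy member the lower.

The methoxy member's reaction energy less the cyano member's equals the energy of an exchange on paper, in which the methoxy member's reaction runs forwards and the cyano member's backwards.

Between the gas phase and the conductor-like model of acetonitrile the shifts in reaction energy are +0.7 kcal/mol for the cyano member, +0.5 kcal/mol for the methoxy member: the difference goes from -9.9 kcal/mol to -10.1 kcal/mol, a change of 0.2 kcal/mol.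

For this class the count runs over 837 pairs, which draw on 758 reactions: signs aside, the median is 1.0 kcal/mol for a reaction energy's shift and 0.5 kcal/mol for a difference's change, and 1.3 kcal/mol bounds the change in eight pairs out of ten; ranking is possible in the gas phase for 574 pairs: in the conductor-like model of acetonitrile the ranking comes out the same in 505, opposite in 8, too close to call in 61; this pair was itself counted for the class.

Looking ahead to the next pair of this class, take the difference as it stands in the gas phase and use that value in the conductor-like model of acetonitrile: eight pairs out of ten stay within 1.3 kcal/mol; the lower member stays the lower in 505 of 574 pairs that can be ranked; single reaction energies are shifted at least twice as much, 1.0 kcal/mol against 0.5 kcal/mol in the median; what is measured is the change of medium, not the error of the continuum model.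

Carried over unchanged, this pair's difference would be off by 0.2 kcal/mol, within the 1.3 kcal/mol allowed; the ranking is the same both times: the methoxy member lies lower in the gas phase and in the conductor-like model of acetonitrile.

How often such an estimate holds was counted on some computed cases of the class; for further cases it may hold less often.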